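Look at the reactant before anything else: `Clc1cccc([C:1]([S:9][CH2:7][CH:8]=[CH2:4])=[CH2:5])c1`. C1 carries three things: the chlorophenyl ring, the terminal methylene C5 through a double bond, and the sulfur S9. On the other side of S9 hangs an allyl group, with C7 as the methylene on sulfur, C8 in the middle and C4 as the terminal methylene. The chlorine sits on the ring in the meta position to C1, away from the reacting atoms.

Now the product: `Clc1cccc([C:1](=[S:9])[CH2:5][CH2:4][CH:8]=[CH2:7])c1`. What has to happen? C5-C4 forms and S9-C7 breaks. C1-S9 rises to a double bond, and C7-C8 rises to a double bond. C5-C1 drops to a single bond, and C8-C4 drops to a single bond. The reacting atoms C1, C5, C4, C8, C7 and S9 make a ring of six at the transition state, and its shape is a chair.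

What would you say from the structures alone? A forecaster who saw no numbers tried this. The forecaster reasoned that the aryl group would steady both ends of the path about equally. It thought that the chlorine should matter little to the changing bonds. The forecaster argued that the long, weak bond from sulfur to carbon should make this rearrangement easier than its oxygen counterpart, and it guessed the barrier on those grounds. The forecaster judged that the same weak bond, on a large and polarizable sulfur, should give way before the new carbon-carbon bond closes. It expected the step to release a good deal of energy, so that the transition state should come early. The forecaster pictured a smooth climb to one maximum and a direct descent to the thioketone, so that the path would run in one stage.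

Now walk the path with me. Two conventions to begin with. On energies: unless something else is named, an energy here is an electronic energy at B3LYP-D3(BJ)/def2-SVP in the gas phase, and a barrier is counted from the minimum at the reactant end of the path. On the bonds: the bond orders are of Wiberg's kind, in the IAO basis.

Where do the two ends C5 and C4 stand near the start, and is sulfur still holding C7? In the calculation, 4% into the stretch of the path in which the bonds change, the electronic energy at B3LYP-D3(BJ)/def2-SVP in the gas phase stands at 6.8 kcal/mol above the minimum at the reactant end of the path; C5-C4 is 2.74 Å long (bond order 0.05), S9-C7 is 1.90 Å long (0.90).

Next, look near the top of the profile, and watch the same two bonds. There, 50% into that stretch the energy stands at 18.9 kcal/mol; C5-C4 is 2.05 Å long (bond order 0.51), S9-C7 is 2.31 Å long (0.45).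

Where exactly is the saddle point? The computed path says that the transition state lies at 46% of the stretch of the path in which the bonds change. Concerning its position, the blind forecast that the transition state would be early does not hold: judged by how far the bond changes have come, the transition state is central.

Which of the two bonds goes ahead of the other? S9-C7 and C5-C4 are about equally far along at the transition state. The blind forecast that S9-C7 would change before C5-C4 along the path stays open: the calculation does not settle it.

How many stages does the profile have? Here the forecast that the path would run in one stage holds: the path has a single stage.

How high is the climb? The path's own maximum corresponds to a barrier in electronic energy above the minimum at the reactant end of the path at B3LYP-D3(BJ)/def2-SVP in the gas phase that comes to 19.0 kcal/mol. A single-point energy on the same geometries yields a barrier in electronic energy above the minimum at the reactant end of the path at ωB97M-V/def2-TZVP//B3LYP-D3(BJ)/def2-SVP in the gas phase that comes to 25.7 kcal/mol. As for the height, the blind forecast of 24.0 kcal/mol for the barrier in electronic energy above the minimum at the reactant end of the path at B3LYP-D3(BJ)/def2-SVP in the gas phase was 5.0 kcal/mol too high.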